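Before any energy, the drawn structures: `[CH:9]#[N+:6][S-:2].C[C:4](C)=[CH:3]c1ccncc1>>C[C:4]1(C)[S:2][N:6]=[CH:9][C@@H:3]1c1ccncc1`. On the left, C9 carries one hydrogen and is joined to N6 by a triple bond. N6 bears the positive formal charge and S2, bonded to N6, the negative one. In the alkene, C3 carries a hydrogen and the pyridine ring, and C4 carries two methyl groups. On the right, a five-membered ring runs through S2, N6, C9, C3 and C4. The bonds C9-C3 and S2-C4 are new, C9-N6 drops to a double bond, and C3-C4 drops to a single bond.

The step drawn here, read from left to right, is a 1,3-dipolar cycloaddition of a nitrile sulfide to an alkene.

What has to be known before a barrier means anything? Where its structures come from. The saddle point and the minima on both sides were optimised at B3LYP-D3(BJ)/def2-SVP, and each further level named below is a single point on those geometries. The level is B3LYP-D3(BJ)/def2-SVP in the gas phase and the energies are given in electronic energy, unless something else is named; a barrier is counted from the separated molecules. How high is the saddle point, then? The calculation gives a barrier in electronic energy above the separated molecules at B3LYP-D3(BJ)/def2-SVP in the gas phase that comes to 5.2 kcal/mol.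

Can one figure stand for this saddle point, or does it belong to its level alone? The sceptic asks the other levels in turn. The first single point returns a barrier in electronic energy above the separated molecules at B3LYP-D3(BJ)/def2-TZVP//B3LYP-D3(BJ)/def2-SVP in the gas phase that comes to 7.9 kcal/mol. The second brings a barrier in electronic energy above the separated molecules at PBE0-D3(BJ)/def2-SVP//B3LYP-D3(BJ)/def2-SVP in the gas phase that comes to 4.5 kcal/mol. The third yields a barrier in electronic energy above the separated molecules at M06-2X/6-311+G(d,p)//B3LYP-D3(BJ)/def2-SVP in the gas phase that comes to 9.5 kcal/mol. The fourth has a barrier in electronic energy above the separated molecules at ωB97M-V/def2-TZVP//B3LYP-D3(BJ)/def2-SVP in the gas phase that comes to 10.0 kcal/mol.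

What of the two ends of the step, the separate molecules and the ring? The geometry's own level assigns a reaction energy in electronic energy between the separate, relaxed molecules of the two sides at B3LYP-D3(BJ)/def2-SVP in the gas phase that comes to -43.6 kcal/mol. The first single point assigns a reaction energy in electronic energy between the separate, relaxed molecules of the two sides at B3LYP-D3(BJ)/def2-TZVP//B3LYP-D3(BJ)/def2-SVP in the gas phase that comes to -40.3 kcal/mol. The second puts in its place a reaction energy in electronic energy between the separate, relaxed molecules of the two sides at PBE0-D3(BJ)/def2-SVP//B3LYP-D3(BJ)/def2-SVP in the gas phase that comes to -52.6 kcal/mol. The third comes with a reaction energy in electronic energy between the separate, relaxed molecules of the two sides at M06-2X/6-311+G(d,p)//B3LYP-D3(BJ)/def2-SVP in the gas phase that comes to -47.5 kcal/mol. The fourth closes the list with a reaction energy in electronic energy between the separate, relaxed molecules of the two sides at ωB97M-V/def2-TZVP//B3LYP-D3(BJ)/def2-SVP in the gas phase that comes to -51.1 kcal/mol.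

How large is each shift of the barrier, and in which direction? Taking the levels in the same order, set against B3LYP-D3(BJ)/def2-SVP, B3LYP-D3(BJ)/def2-TZVP//B3LYP-D3(BJ)/def2-SVP raises the barrier, counted from the separated molecules, by 2.7 kcal/mol, both in electronic energy in the gas phase. For the second single point, set against B3LYP-D3(BJ)/def2-SVP, PBE0-D3(BJ)/def2-SVP//B3LYP-D3(BJ)/def2-SVP moves the barrier, counted from the separated molecules, by 0.7 kcal/mol, which counts as about the same, both in electronic energy in the gas phase. For the third, set against B3LYP-D3(BJ)/def2-SVP, M06-2X/6-311+G(d,p)//B3LYP-D3(BJ)/def2-SVP raises the barrier, counted from the separated molecules, by 4.3 kcal/mol, both in electronic energy in the gas phase. For the fourth, set against B3LYP-D3(BJ)/def2-SVP, ωB97M-V/def2-TZVP//B3LYP-D3(BJ)/def2-SVP raises the barrier, counted from the separated molecules, by 4.8 kcal/mol, both in electronic energy in the gas phase.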